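Read the groups off the drawing before anything else: in `N#C[C:9]1=[C:2](C#N)[C@H:5]2[CH2:7][CH2:8][C@@H:11]1[CH:3]=[C:6]2C(=O)C(F)(F)F>>N#C[c:9]1[c:2](C#N)[cH:5][c:6](C(=O)C(F)(F)F)[cH:3][cH:11]1.[CH2:7]=[CH2:8]` you find a cyano group on C2, a second cyano group on C9, and a trifluoroacetyl group on C6. What sits next to them? C2 and C9 are joined by a double bond, and so are C3 and C6, and C3 carries one hydrogen. C5 stands between C2 and C6 and carries one hydrogen; C11 stands between C9 and C3 and carries one hydrogen as well. You can call these two carbons the bridgeheads. Three bridges run between them: C2 with C9, C6 with C3, and the two methylene carbons, with C7 on C5 and C8 on C11.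

Which ring do you trace if you leave out the methylene bridge? Go round C5, C2, C9, C11, C3 and C6, and you have a six-membered ring with two double bonds in it.

Now look at the other side of the arrow. It holds `N#C[c:9]1[cH:11][cH:3][c:6](C(=O)C(F)(F)F)[cH:5][c:2]1C#N`, a six-membered ring of carbons, and `[CH2:7]=[CH2:8]`, which is ethene. How many bonds must break to get there? Two: C5-C7 breaks and C11-C8 breaks. None forms. The methylene pair leaves as ethene, and C8-C7 rises to a double bond. Meanwhile the six-membered ring keeps all its atoms, and C5, C3 and C11 are its carbons with hydrogen on them.

So how high is the barrier for this one step?

No structure was relaxed in a solvent: each number there rests on single points at the gas-phase geometries and is set against the gas phase; energies are electronic, at B3LYP-D3(BJ)/def2-SVP, the barrier counted from the minimum at the reactant end of the path; 0.5 kcal/mol or less counts as about the same.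

The calculation gives this loss of ethene from the bridged reactant a barrier of 30.9 kcal/mol in the gas phase.

In acetonitrile the conductor-like model lowers the barrier by 0.5 kcal/mol and SMD raises it by 0.2 kcal/mol: both count as about the same as in the gas phase.

In toluene the conductor-like model lowers the barrier by 0.2 kcal/mol and SMD raises it by 0.6 kcal/mol: the first counts as about the same as in the gas phase.

Between the two solvents in the conductor-like model the barrier differs by 0.3 kcal/mol, which counts as about the same.

Back to the drawing: the cyano groups and the trifluoroacetyl group all stay on the six-membered ring, and ethene leaves with hydrogens alone.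

The charges are IAO charges.

The labelled atoms are the ring carbons C2, C3, C5, C6, C9 and C11 and the methylene carbons C7 and C8; at them C5-C7 and C11-C8 break, C8-C7 rises to a double bond, C5-C2, C5-C6, C9-C11 and C11-C3 gain double-bond character, and C2-C9 and C3-C6 pass from double bonds to bonds of the product ring.

Signs aside, the labelled atoms bear about as much charge at the transition state as at the reactant end of the path.

Of every 100 steps computed alike whose labelled atoms bear about as much charge, signs aside, at the transition state, acetonitrile in the conductor-like model lowers the barrier in 46, leaves it about the same in 36 and raises it in 18: this step is one of the 36 with about the same barrier; in SMD acetonitrile leaves this step's barrier about the same.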